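`C[C:6]#[N+:4][CH2-:3].CS[CH:5]=[CH2:2]`

Two new carbon-carbon bonds have to be made in this step: C6-C5 forms and C3-C2 forms. No bond of either molecule is broken outright. The partners are `C[C:6]#[N+:4][CH2-:3]`, in which the methylene carbon C3 carries a formal negative charge and N4 a formal positive one, and `CS[CH:5]=[CH2:2]`, in which the methylsulfanyl group is attached to C5 and C2 is the unsubstituted methylene end. C6 and C3 are the two ends of the three-atom unit C6, N4, C3. Each end is joined to one alkene carbon, so a ring closes. As drawn, the product `CS[C@@H:5]1[C:6](C)=[N:4][CH2:3][CH2:2]1` is a five-membered ring in which C5-C2 drops to a single bond, C6-N4 drops from a triple to a double bond, the formal charges are gone, and the sulfur substituent stands next to the methyl-bearing carbon. The whole change is `C[C:6]#[N+:4][CH2-:3].CS[CH:5]=[CH2:2]>>CS[C@@H:5]1[C:6](C)=[N:4][CH2:3][CH2:2]1`. How high is the saddle point that the two molecules have to cross? And is that height one number, or does it depend on how the energy is evaluated? A convention comes before any value: barriers are counted from the separated molecules; unless something else is named they are given in electronic energy, in the gas phase, at ωB97M-V/def2-TZVP//B3LYP-D3(BJ)/def2-SVP. For this cycloaddition the calculation finds a 7.7 kcal/mol barrier in electronic energy above the separated molecules at ωB97M-V/def2-TZVP//B3LYP-D3(BJ)/def2-SVP in the gas phase. What do other levels give for the very same geometries? Set side by side, with the saddle point and the minima on both sides kept as optimised at B3LYP-D3(BJ)/def2-SVP, the barrier in electronic energy above the separated molecules in the gas phase comes to 4.5 kcal/mol at B3LYP-D3(BJ)/def2-SVP, 6.3 kcal/mol at M06-2X/6-311+G(d,p), 5.2 kcal/mol at M06-2X/6-31G(d) and 7.7 kcal/mol at ωB97M-V/def2-TZVP. Each of the two hybrid evaluations can also be referred to the level at which the structures were optimised. For the one with the triple-zeta basis, in electronic energy in the gas phase, the change from B3LYP-D3(BJ)/def2-SVP to M06-2X/6-311+G(d,p)//B3LYP-D3(BJ)/def2-SVP raises the barrier, counted from the separated molecules, by 1.9 kcal/mol. For its double-zeta counterpart, in electronic energy in the gas phase, the change from B3LYP-D3(BJ)/def2-SVP to M06-2X/6-31G(d)//B3LYP-D3(BJ)/def2-SVP moves the barrier, counted from the separated molecules, by 0.7 kcal/mol, which counts as about the same. The remaining variable is the medium around the same structures. How does a continuum solvent move the value? With toluene as the surrounding, going from the gas phase to the SMD (solvation model based on density) continuum model of toluene at B3LYP-D3(BJ)/def2-SVP, in electronic energy, raises the barrier, counted from the separated molecules, by 1.3 kcal/mol. For acetonitrile two continuum descriptions are available. In the one, going from the gas phase to a conductor-like polarizable continuum model of acetonitrile at B3LYP-D3(BJ)/def2-SVP, in electronic energy, raises the barrier, counted from the separated molecules, by 1.8 kcal/mol. In the other, going from the gas phase to the SMD (solvation model based on density) continuum model of acetonitrile at B3LYP-D3(BJ)/def2-SVP, in electronic energy, raises the barrier, counted from the separated molecules, by 1.9 kcal/mol.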